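The forecaster saw only the drawn structures, the list of bonds that change, the level of theory and the medium; no energy, length or bond order of the calculation was available to it. The reactant is `C=C(C)C(=O)ON`, with labels `C=[C:3]([C:6](=O)[O:4]N)[CH3:7]`. In it the alkene carbon C3 bears the methyl carbon C7 and the carbonyl carbon C6, and C6 bears the oxygen O4, which in turn carries an amino group. The products are `[CH3:7][O:4]N` and `C=[C:3]=[C:6]=O`. Between the two sides C7-O4 forms, C7-C3 breaks and C6-O4 breaks. The four reacting atoms C3, C6, O4 and C7 make up a ring of four atoms at the transition state.

The forecaster reasoned that a methyl group would be a poor migrating group in a four-centre shift. It reasoned that the single carbon would have to bridge two centres in a bent arrangement, and that it would have no lone pair or pi system to support the partial bonds. The forecaster thought that the amino group on the leaving oxygen would do little to spread out the negative character of the departing fragment. From these points a barrier above ordinary pericyclic values was expected. The forecaster judged that the cumulated product should be costly to make, and that the transition state should therefore look like the products. Both breaking bonds were accordingly expected to be long at the transition state.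

The geometry comes before the energies. The saddle point of the calculation shows lengths of 1.99 Å for C7-O4 and 2.45 Å for C7-C3 and 1.54 Å for C6-O4 at the transition state. For the electronic side of the same picture, bond orders are Wiberg bond orders in the IAO basis and charges are IAO charges, at B3LYP-D3(BJ)/def2-SVP on the data set's geometries. The calculation gives C7-C3 with a bond order of 0.34 at the transition state and C6-O4 with a bond order of 0.71. The new bond appears as C7-O4 with a bond order of 0.37, and the bond between the two remaining skeleton carbons as C6-C3 with a bond order of 1.29. On how far each breaking bond has changed: C7-C3 stands at 67% of its change in bond order, and C6-O4 stands at 29% of its change in bond order. For the bond to oxygen that forms, C7-O4 stands at 37% of its change in bond order. Over the whole set, the three forming and breaking bonds have made 45% of their change in bond order on average.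

The height of the saddle point is the next question, and a convention is needed for it: what follows is electronic energy at B3LYP-D3/TZVP in the gas phase wherever nothing else is named, with each barrier counted from the reactant as the data set optimised it on its own. The energies are the RGD1 data set's own, at B3LYP-D3/TZVP; the set assigned the saddle point to this reaction with a trained classifier and reports no path followed from it at a DFT level; bond orders and charges are ours, at B3LYP-D3(BJ)/def2-SVP on the data set's geometries. The calculation gives a 114.7 kcal/mol barrier in electronic energy at B3LYP-D3/TZVP in the gas phase (above the reactant as the data set optimised it on its own). For the two sides it gives a reaction energy in electronic energy at B3LYP-D3/TZVP in the gas phase (between the molecules of the two sides, each as the data set optimised it on its own) that comes to 64.5 kcal/mol. The back reaction faces a 50.2 kcal/mol reverse barrier in electronic energy at B3LYP-D3/TZVP in the gas phase (above the separate products, each as the data set optimised it on its own).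

The verdicts can be taken item by item. On the barrier: the blind forecast of 78.0 kcal/mol for the barrier in electronic energy at B3LYP-D3/TZVP in the gas phase (above the reactant as the data set optimised it on its own) was 36.7 kcal/mol too low. On the position of the saddle point: the blind forecast that the transition state would be late does not hold: the saddle point is central. On the bond between the methyl carbon and the alkene carbon: the blind forecast of 2.15 Å for C7-C3 at the transition state was 0.30 Å too short. On the bond between the carbonyl carbon and the oxygen: the forecast of 1.95 Å for C6-O4 was 0.41 Å too long.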